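`C=CC[N+:4](=[CH2:6])[O-:2].CO[C:3]#[C:7]C`

The nitrogen N4 of `C=CC[N+:4](=[CH2:6])[O-:2]` carries an allyl group and a formal positive charge; it is double-bonded to C6, a methylene carbon with two hydrogens, and single-bonded to O2, which carries the formal negative charge. In `CO[C:3]#[C:7]C`, a triple bond joins C3 and C7; C3 bears a methoxy group through its oxygen, and C7 bears a methyl group. The reaction as drawn is `C=CC[N+:4](=[CH2:6])[O-:2].CO[C:3]#[C:7]C>>C=CC[N:4]1[CH2:6][C:3](OC)=[C:7](C)[O:2]1`. The step drawn here, read from left to right, is a 1,3-dipolar cycloaddition of a nitrone to an alkyne. Two bonds form: C6-C3 joins the methylene carbon to the methoxy-bearing alkyne carbon, and O2-C7 joins the nitrone oxygen to the methyl-bearing alkyne carbon. C6-N4 drops to a single bond, and C3-C7 drops to a double bond. The new ring of `C=CC[N:4]1[CH2:6][C:3](OC)=[C:7](C)[O:2]1` has five atoms and carries no formal charge, and N4 now has three single bonds. Geometries from B3LYP-D3(BJ)/def2-SVP; on them electronic energies in the gas phase, barriers from the complex of the two partners. This step's barrier is 19.5 kcal/mol at M06-2X/def2-TZVP and 18.2 kcal/mol at ωB97M-V/def2-TZVP: it moves by -1.3 kcal/mol. For that change the class's median is -1.4 kcal/mol over 55 steps computed alike; eight of ten lie between -2.1 kcal/mol and -1.0 kcal/mol; this step lies inside that span. Take the barrier at M06-2X/def2-TZVP of a next step computed alike and add the median of its class; the barrier at ωB97M-V/def2-TZVP should lie within 0.7 kcal/mol of that: for eight of ten or more of the counted steps the allowance was enough. The bare distance between this step's two barriers is 1.3 kcal/mol; the sum with the median, 18.1 kcal/mol, is 0.1 kcal/mol off, within the allowance. This step belongs to the 55 steps counted.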